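A: Take `C[C:2]#[N+:5][C-:8](Cl)[CH:6]=[CH2:4]>>C[C:2]1=[N:5][C:8](Cl)=[CH:6][CH2:4]1`. The one bond to make is C2-C4, and it joins the two ends of the chain that runs C2, N5, C8, C6, C4. C2 carries the methyl group. C4 is the methylene end of the vinyl group on C8, and C8 also bears the chlorine.

B: And what has to be broken?

A: No bond comes apart in the drawing. C2-N5 drops from a triple to a double bond, C6-C4 drops to a single bond, and C8-C6 rises to a double bond.

B: What happens to the substituents and the formal charges?

A: The methyl group stays on C2 and the chlorine stays on C8. C4 carries two hydrogens on both sides of the arrow, and C6 carries one. The left side has a formal plus on N5 and a formal minus on C8. The product `CC1=NC(Cl)=CC1` carries no formal charge. It holds a five-membered ring.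

The step drawn here, read from left to right, is a 1,5-electrocyclisation of a C-vinyl nitrile ylide.

B: Then two things are open. How high is the climb between those structures, and what is it counted from? A saddle point has one geometry, but does it have one barrier?

A: We start by fixing the count. Barriers are counted from the reactant at its lowest located minimum; unless something else is named they are given in electronic energy, in the gas phase, at ωB97M-V/def2-TZVP//B3LYP-D3(BJ)/def2-SVP. The saddle point carries a barrier of 9.9 kcal/mol in electronic energy above the reactant at its lowest located minimum at ωB97M-V/def2-TZVP//B3LYP-D3(BJ)/def2-SVP in the gas phase.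

B: The path itself begins in a minimum at its reactant end. What does a count from that point come to?

A: From that starting point, the calculation has a barrier of 8.9 kcal/mol in electronic energy above the minimum at the reactant end of the path at ωB97M-V/def2-TZVP//B3LYP-D3(BJ)/def2-SVP in the gas phase.

B: Now keep the geometries and change the level of theory. What does each one give for the saddle point?

A: On the geometries optimised at B3LYP-D3(BJ)/def2-SVP, the saddle point's and those of the minima on both sides, the barrier in electronic energy above the reactant at its lowest located minimum in the gas phase comes to 13.5 kcal/mol at B3LYP-D3(BJ)/def2-SVP, 12.5 kcal/mol at M06-2X/6-31G(d), 11.2 kcal/mol at PBE0-D3(BJ)/def2-TZVP, 11.2 kcal/mol at ωB97X-D/6-311+G(d,p) and 9.9 kcal/mol at ωB97M-V/def2-TZVP.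

B: How does that read as a shift against the level of the geometries?

A: Set against B3LYP-D3(BJ)/def2-SVP, PBE0-D3(BJ)/def2-TZVP//B3LYP-D3(BJ)/def2-SVP lowers the barrier, counted from the reactant at its lowest located minimum, by 2.3 kcal/mol, both in electronic energy in the gas phase.

B: And the next one?

A: Set against B3LYP-D3(BJ)/def2-SVP, ωB97X-D/6-311+G(d,p)//B3LYP-D3(BJ)/def2-SVP lowers the barrier, counted from the reactant at its lowest located minimum, by 2.3 kcal/mol, both in electronic energy in the gas phase.

B: That leaves the far side of the saddle point. Where does the step lead, once the ring has closed?

A: The step has a reaction energy of -43.5 kcal/mol in electronic energy between the minima at the two ends of the path at B3LYP-D3(BJ)/def2-SVP in the gas phase. The path ends with a reaction energy of -53.0 kcal/mol in electronic energy between the minima at the two ends of the path at ωB97M-V/def2-TZVP//B3LYP-D3(BJ)/def2-SVP in the gas phase.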